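On seeing the structures, the first thought goes to the bridge of two nitrogen atoms on the left of this reaction: `C[C@]1(C(F)(F)F)C[C@@H:9]2[N:8]=[N:2][C@H:3]1[CH:1]=[N:7]2>>C[C@]1(C(F)(F)F)C[CH:9]=[N:7][CH:1]=[CH:3]1.[N:2]#[N:8]`. The step drawn here, read from left to right, is a retro-Diels-Alder loss of dinitrogen from the bicyclic adduct of an azine and an alkene. What can be read off the drawing? C3 and C9 are the two bridgeheads, and N2 and N8 span them. C3 bears a hydrogen and is joined to C1 and to the quaternary carbon that carries the methyl and trifluoromethyl groups. C9 is joined to N7 and to the methylene group. C3-N2 and N8-C9 break, and N2 and N8 leave as dinitrogen.

The forecaster reasoned that a weak azo linkage and two bridge bonds would be traded for a triple bond and a conjugated ring. It concluded that the driving force should be large. From this it expected an early transition state, with moderate stretches of the breaking bonds beyond their resting lengths. The forecaster argued that the existing imine unit between C1 and N7 would take up the electrons released by bond breaking, and that this should lower the barrier further. It reasoned that breaking C3-N2 would build the carbon-carbon double bond to C1, so that C3-N2 should be stretched somewhat further than N8-C9. It expected the step to be facile, and it guessed one figure for the barrier and one for each breaking bond.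

To test any of this, the energies need a stated footing: unless something else is named, an energy here is an electronic energy at ωB97M-V/def2-TZVP on geometries from B3LYP-D3(BJ)/def2-SVP in the gas phase, and a barrier is counted from the minimum at the reactant end of the path. Is there a single saddle point joining the two ends of the path? The optimised structure has a single imaginary frequency of 498i cm-1, and along the path the bonds change in one stage. How is the motion in that mode shared out? Of the stretching of the two breaking bonds in the imaginary mode, C3-N2 makes up 51%.

How high is the climb from the reactant? The calculation gives a barrier in electronic energy above the minimum at the reactant end of the path at ωB97M-V/def2-TZVP//B3LYP-D3(BJ)/def2-SVP in the gas phase that comes to 11.0 kcal/mol. The blind forecast of 18.0 kcal/mol for the barrier in electronic energy above the minimum at the reactant end of the path at ωB97M-V/def2-TZVP//B3LYP-D3(BJ)/def2-SVP in the gas phase was 7.0 kcal/mol too high. And what of the whole step, from one end of the path to the other? The step has a reaction energy in electronic energy between the minima at the two ends of the path at ωB97M-V/def2-TZVP//B3LYP-D3(BJ)/def2-SVP in the gas phase that comes to -36.3 kcal/mol.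

Next, what do the breaking bonds look like at the top of the climb? Each needs its starting value beside it. In the calculation, the path has C3-N2 at 1.51 Å at the reactant end of the path and C3-N2 at 1.88 Å at the transition state. The forecast of 2.05 Å for C3-N2 was 0.17 Å too long. The other bond goes from N8-C9 at 1.51 Å at the reactant end of the path to N8-C9 at 1.79 Å at the transition state. The forecast of 1.95 Å for N8-C9 was 0.16 Å too long. Set side by side, N8-C9 at the transition state, 1.79 Å, is shorter than C3-N2, 1.88 Å.

Can a length alone tell how much bonding remains? For that a measure of bonding has to be named: bond orders are Wiberg bond orders in the IAO basis and charges are IAO charges, at B3LYP-D3(BJ)/def2-SVP. For the two breaking bonds, the bond order of C3-N2 at the transition state, 0.55, and that of N8-C9, 0.59, are about the same. What of the bonds that stay in the ring? The saddle point carries a bond order of 1.26 for C3-C1 at the transition state, a bond order of 1.27 for C9-N7 and a bond order of 1.58 for N7-C1. The departing pair of atoms has a bond order of 2.34 for N2-N8.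

Does charge gather on the two leaving atoms? In the bridge the calculation finds a charge of -0.10 e on N2 at the reactant end of the path and a charge of -0.06 e on N2 at the transition state. Its partner atom has a charge of -0.11 e on N8 at the reactant end of the path and a charge of -0.06 e on N8 at the transition state.

Is one of the two breaking bonds further along than the other? At the transition state, C3-N2 and N8-C9 are about equally far along, with a synchronicity of 0.94 at the transition state. What remains to be known is where on the path this structure stands. C3-N2 has covered 41% of the way to its product bond order at the transition state, and N8-C9 has covered 37% of the way to its product bond order. The two breaking bonds have made 39% of their change in bond order on average. The blind forecast that the transition state would be early holds: this is an early transition state.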